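The structures as drawn, `CO[B:7](OC)[CH2:2][C:1](C1OCCO1)=[O:6]>>CO[B:7](OC)[O:6][C:1](C1OCCO1)=[CH2:2]`, place a dimethoxyboryl group on the methylene carbon C2, and C2 stands next to the ketone carbon C1. As drawn, from left to right, this step is a 1,3-shift of boron from carbon to oxygen in an alpha-boryl ketone. The reactant is a neutral ketone that also carries a boronic ester. Boron B7 bears three groups: two methoxy groups, attached through their oxygen atoms, and C2. C2 bears B7, C1 and two hydrogens. The carbonyl carbon C1 bears C2, the doubly bonded O6 and a dioxolane ring, attached through its acetal carbon. That five-membered ring holds two oxygen atoms, two methylene carbons and the acetal carbon, which bears both ring oxygens and one hydrogen. C1 itself carries no hydrogen, and O6 is bonded to C1 alone. The four reacting atoms form the chain B7, C2, C1, O6, with boron at one end and oxygen at the other; B7 and O6 have no bond between them in the reactant. Reactant and product are isomers, and no hydrogen changes its place. The methoxy groups and the dioxolane ring stay intact. In this step B7-O6 forms and B7-C2 breaks, C2-C1 rises to a double bond, and C1-O6 drops to a single bond. New in the product are the terminal carbon-carbon double bond and the boron-oxygen link: C2 is now a methylene end, O6 bridges C1 and B7, and B7 bears three oxygen atoms. Gas phase, electronic energies, barriers from the reactant at its lowest located minimum; the geometries come from B3LYP-D3(BJ)/def2-SVP. 33.9 kcal/mol at B3LYP-D3(BJ)/def2-SVP, 34.0 kcal/mol at B3LYP-D3(BJ)/def2-TZVP: this step's barrier moves by +0.1 kcal/mol between the two. Over 59 steps of the class, computed alike, that change has a median of +1.4 kcal/mol; its middle eight tenths run from +0.7 kcal/mol to +1.7 kcal/mol: this step lies under the lower end of that span. For a next step of this class computed alike: add the class's median to the barrier at B3LYP-D3(BJ)/def2-SVP and allow for 0.7 kcal/mol: in eight of ten or more of these steps the sum lay that near the barrier at B3LYP-D3(BJ)/def2-TZVP. For this step the sum is 35.3 kcal/mol and the barrier at B3LYP-D3(BJ)/def2-TZVP 34.0 kcal/mol: 1.3 kcal/mol apart, outside the allowance; taken as it is, the barrier at B3LYP-D3(BJ)/def2-SVP misses that at B3LYP-D3(BJ)/def2-TZVP by 0.1 kcal/mol; this step is itself among the 59 steps counted.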